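A: The drawn reaction is `c1cccc(c1)SC(/[CH:5]=[CH:8]/c1ccccc1)=O.[CH:3]1[CH:2]=[CH:7]C[CH:1]=1.O=c1c(c(c1Nc1ccccc1)Nc1ccccc1)=O>>c1cccc(c1)SC(=O)[C@@H:5]1[C@@H:8](c2ccccc2)[C@H:7]2[CH:2]=[CH:3][C@@H:1]1C2.c1(c(c(c1=O)=O)Nc1ccccc1)Nc1ccccc1`. In kind, the step is a Diels-Alder reaction of an unsaturated carbonyl compound with a squaramide beside it.

B: What can be read off the drawing?

A: On C5 the substrate carries a carbonyl group bearing a phenylthio group, and on C8 a phenyl ring. In the cyclopentadiene, C7, C2, C3 and C1 make up the diene unit. C8-C7 forms and C5-C1 forms. C5-C8 becomes single, as do C7-C2 and C3-C1. C2-C3 becomes a double bond. The diphenylsquaramide is drawn unchanged on both sides.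

B: What would somebody with only the structures make of this?

A: The forecaster was given the drawings, the changing bonds, the method and what was asked, and no number. It expected the two nitrogen-hydrogen groups of the diphenylsquaramide to clamp the thioester carbonyl oxygen. It reasoned that this clamp would draw electron density out of the alkene.

B: And for the height of the barrier?

A: The forecaster thought that the thioester would be a fairly good acceptor because sulfur would donate less into the carbonyl than the oxygen of an ordinary ester. It expected the phenyl ring on C8 to make the alkene less reactive. The forecaster judged that the clamp should reduce the barrier. It reasoned that a well-bound reactant should offset part of that gain.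

B: And the two forming bonds?

A: The forecaster reasoned that the polarised carbonyl would make C8 the electrophilic end of the alkene. It expected C8-C7 to be the shorter forming bond at the saddle point and C5-C1 the longer one. It thought that the phenyl group on C8 would keep this difference moderate.

B: Now the energies.

A: The scale is gas-phase electronic energy, from the path's first minimum; at the reactant end the molecules lie together as one complex. The source of energies and structures is OrbMol v2, which is a neural network potential. The potential mimics ωB97M-V with def2-TZVPD. A small network trained on related steps at the potential's target DFT level corrected geometries and energies alike.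

B: What is the barrier?

A: The computation shows a 19.3 kcal/mol barrier. The blind forecast of 16.0 kcal/mol for the barrier lies 3.3 kcal/mol under the calculated value. One arrangement and conformer of the partners was followed, and a lower one may exist.

B: And the reaction energy?

A: This step has a reaction energy that comes to -20.1 kcal/mol between the minima at either end, the products lying together as one complex.

B: Now the transition state.

A: The bond orders are of Wiberg's kind, taken from GFN2-xTB. The forming bonds show a C8-C7 bond order of 0.33 in the transition structure and a C5-C1 bond order of 0.26.

B: And the bonds of the alkene and the diene unit?

A: The alkene bond has a C5-C8 bond order of 1.41. The diene unit has a C7-C2 bond order of 1.45, a C2-C3 bond order of 1.39 and a C3-C1 bond order of 1.49.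

B: What do the new bonds measure in the product?

A: The optimised product has C8-C7 measuring 1.57 Å at the path's product end and C5-C1 at 1.57 Å at the product end of the path.

B: What does the saddle point show?

A: The computed structure shows a C8-C7 length of 2.17 Å at the saddle. The forecast of 2.05 Å for C8-C7 is 0.12 Å shorter than the calculated value.

B: And its partner?

A: The calculation finds C5-C1 measuring 2.28 Å at the saddle. The guess of 2.50 Å for C5-C1 is 0.22 Å longer than the calculated value. Not drawn is a hydrogen bond at all three points, from a hydrogen on nitrogen of the diphenylsquaramide to a carbonyl oxygen (two bonds from C5). Not drawn is a hydrogen bond at all three points, from another hydrogen on nitrogen of the diphenylsquaramide to a carbonyl oxygen (two bonds from C5). The carbonyl group on the alkene lies away from the diene (exo), and the other approach is not told here.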